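Start with what sits on the reacting atoms, as drawn in `C/[N+:4]([CH2-:6])=[CH:1]/C.c1cc(C[C:8]#[CH:9])co1>>C[N:4]1[CH2:6][CH:9]=[C:8](Cc2ccoc2)[C@@H:1]1C` and in `C/[N+:4]([CH2-:6])=[CH:1]/C.COC(=O)CC[C:8]#[CH:9]>>COC(=O)CC[C:8]1=[CH:9][CH2:6][N:4](C)[C@@H:1]1C`. The ylide is the same in both. C1 carries a methyl group, C6 is a bare methylene end, and N4 between them carries a methyl group too. On the alkyne, C9 is the end that bears hydrogen, and C8 carries a methylene in both members. On that methylene stands the one change: a 3-furyl ring in one member, a (methoxycarbonyl)methyl group in the other. The change sits one carbon away from C8, an atom that takes a new bond, and it stands on no reacting atom itself. Two bonds form, C1-C8 and C6-C9, a ring of five atoms closes, C8-C9 drops to a double bond, and C1-N4 drops to a single bond.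

From these drawings the forecaster reasoned that neither group was conjugated with the triple bond. It expected the pull of the ester through two carbons to be very weak. The forecaster argued that the furyl ring on its methylene would behave close to an ordinary alkyl group. Both chains should present a similar methylene at C8. It guessed that slightly better dispersion might put the 3-furyl member a hair lower. The forecaster concluded that the two barriers would come out about the same.

Unless something else is named, barriers are counted from the separated molecules and given in electronic energy, in the gas phase, at ωB97M-V/def2-TZVP//B3LYP-D3(BJ)/def2-SVP. On the two barriers, the blind forecast that the two barriers would come out about the same does not hold: the barrier in electronic energy above the separated molecules at ωB97M-V/def2-TZVP//B3LYP-D3(BJ)/def2-SVP in the gas phase for the (methoxycarbonyl)methyl member, 1.9 kcal/mol, is higher than that for the 3-furyl member, 0.5 kcal/mol. In the calculation, the barrier in electronic energy above the separated molecules at ωB97M-V/def2-TZVP//B3LYP-D3(BJ)/def2-SVP in the gas phase of the 3-furyl member lies 1.4 kcal/mol below that of the (methoxycarbonyl)methyl member. The blind forecast of 0.5 kcal/mol for the gap between the two barriers in electronic energy above the separated molecules at ωB97M-V/def2-TZVP//B3LYP-D3(BJ)/def2-SVP in the gas phase came out 0.9 kcal/mol too small.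

Now the transition states, where the reacting atoms form a ring of five atoms in each member. The changed group hangs from C8. The bond to ask about is C1-C8, and then C6-C9. Bond orders are Wiberg bond orders in the IAO basis, at B3LYP-D3(BJ)/def2-SVP. At the transition state of the 3-furyl member, C6-C9 and C1-C8 are about equally far along, and at the transition state of the (methoxycarbonyl)methyl member, C6-C9 and C1-C8 are about equally far along. The two members are about the same in the mean share of their change in bond order that the two forming bonds have made, the share of its change in bond order that C1-C8 has made, the share of its change in bond order that C6-C9 has made and the synchronicity, all at the transition state. On the position of the saddle point along the path, the transition state is early in both members.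

The step ends at the ring product, drawn for the 3-furyl member as `C[C@H]1C(Cc2ccoc2)=CCN1C`. For the two products, the reaction energy in electronic energy between the separate, relaxed molecules of the two sides at ωB97M-V/def2-TZVP//B3LYP-D3(BJ)/def2-SVP in the gas phase for the (methoxycarbonyl)methyl member, -85.5 kcal/mol, is higher than that for the 3-furyl member, -86.9 kcal/mol. The method used for the geometries gives a pair of barriers as well, and the barrier in electronic energy above the separated molecules at B3LYP-D3(BJ)/def2-SVP in the gas phase for the (methoxycarbonyl)methyl member, -1.3 kcal/mol, is higher than that for the 3-furyl member, -2.4 kcal/mol.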